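`c1coc([C:1](/[CH:4]=[CH:9]/CCC[CH:2]=[CH2:7])=[CH2:5])c1`

Notes to self, starting from the drawing. A furyl group sits on C1. C1 also carries the methylene end C5, joined to it by a double bond, and the alkene carbon C4. C4 is double-bonded to C9, and C9 carries a chain of three methylene carbons. That chain ends at C2, the inner carbon of the terminal alkene, with C7 as its outer carbon. So both reacting pieces are in one molecule.

The step as drawn: `c1coc([C:1](/[CH:4]=[CH:9]/CCC[CH:2]=[CH2:7])=[CH2:5])c1>>c1coc([C:1]2=[CH:4][C@@H:9]3CCC[C@H:2]3[CH2:7][CH2:5]2)c1`

As drawn, from left to right, this step is an intramolecular Diels-Alder reaction.

Two bonds form, C9-C2 and C5-C7. C4-C1 rises to a double bond, while C9-C4, C1-C5 and C2-C7 each drop to a single bond. The product has a six-membered ring fused to a five-membered ring.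

What would one expect from these structures alone? The forecaster pictured C5, C1, C4 and C9 as the diene and the terminal alkene as the dienophile. It judged that neither partner was strongly polarized. The forecaster reasoned that the tether should help by holding the two pieces near each other, but it also expected the tether to make the trans geometry harder to reach. The forecaster inferred its barrier from that balance. It argued that the tether should pull C9 and C2 together and that the furyl group should delay bonding at C5, so C9-C2 should change first. The unactivated alkene should put the transition state roughly midway, the forecaster concluded. It expected one transition state and a single concerted stage.

Now the path itself. For these notes, what follows is electronic energy at B3LYP-D3(BJ)/def2-SVP in the gas phase wherever nothing else is named, with each barrier counted from the minimum at the reactant end of the path. Also, by bond order is meant the Wiberg bond order in the IAO basis.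

Take the two forming bonds, C9-C2 and C5-C7: 27% into the stretch of the path in which the bonds change, the electronic energy at B3LYP-D3(BJ)/def2-SVP in the gas phase stands at 14.6 kcal/mol above the minimum at the reactant end of the path; C9-C2 is 2.46 Å long (bond order 0.13), C5-C7 is 2.45 Å long (0.17).

Where does the transition state lie? The transition state comes at 45% of the stretch of the path in which the bonds change.

The calculation gives a barrier of 18.0 kcal/mol in electronic energy above the minimum at the reactant end of the path at B3LYP-D3(BJ)/def2-SVP in the gas phase. Right beside it stands a barrier of 23.3 kcal/mol in electronic energy above the minimum at the reactant end of the path at ωB97M-V/def2-TZVP//B3LYP-D3(BJ)/def2-SVP in the gas phase.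

On the height: the blind forecast of 27.0 kcal/mol for the barrier in electronic energy above the minimum at the reactant end of the path at B3LYP-D3(BJ)/def2-SVP in the gas phase lies 9.0 kcal/mol over the calculated value. As for the place of the saddle point on the path, the blind forecast that the transition state would be central does not hold: judged by how far the bond changes have come, the transition state is early. The forecast that the path would run in one stage holds: the path runs in one stage. Turning to the sequence of the two new bonds, the forecast that C9-C2 would change before C5-C7 along the path has the numbers leaning against it: they put C5-C7 slightly ahead, though not by enough on every measure for a firm call.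

Now C9-C2 and C5-C7 once more: 96% into the stretch of the path in which the bonds change, the electronic energy at B3LYP-D3(BJ)/def2-SVP in the gas phase stands at 21.9 kcal/mol below the minimum at the reactant end of the path; C9-C2 is 1.72 Å long (bond order 0.89), C5-C7 is 1.66 Å long (0.96).

The point at 96% of that stretch is not the path's end: its energy stands 17.0 kcal/mol above the minimum at the product end of the path. The step carries a reaction energy of -38.9 kcal/mol in electronic energy between the minima at the two ends of the path at B3LYP-D3(BJ)/def2-SVP in the gas phase.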